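How do I read this step from its structures, and how high is its barrier?

Let us start with what the drawing puts on and next to the reacting atoms: `C/[CH:4]=[CH:3]/[CH+][C:2](c1ccccc1)=[CH2:9]>>C[C@@H:4]1[CH2:9][C+:2](c2ccccc2)C=[CH:3]1`. The step drawn here, read from left to right, is a 4 pi electrocyclic ring closure of a pentadienyl cation.

Take the chain one carbon at a time, and begin at the end that carries the methyl group. C4 bears that methyl group and one hydrogen, and a double bond joins it to C3. C3 bears one hydrogen. Next along the chain comes an unlabelled carbon with one hydrogen, and the drawing places the formal positive charge on it. Beyond that carbon stands C2, which bears the phenyl group. A double bond joins C2 to C9, and C9 is a bare methylene end with two hydrogens.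

So the reactant is an open chain of five carbons, running C4, C3, the unlabelled carbon, C2, C9. The methyl group stands on one terminus of that chain. The phenyl group stands on C2, the neighbour of the other terminus, and the central carbon carries the charge as drawn.

Now for the changes. The two termini meet: C9-C4 is the one new bond. C9-C2 drops to a single bond, and C3-C4 drops to a single bond as well.

What is new in the product is a five-membered carbon ring, closed by C9-C4. C4 is now a stereocentre with its methyl group and one hydrogen, C9 is a ring methylene, C2 bears the phenyl group and the formal positive charge, and a ring double bond joins C3 to the unlabelled carbon.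

Barriers from the reactant at its lowest located minimum, in electronic energy, in the gas phase, on geometries optimised at B3LYP-D3(BJ)/def2-SVP. This step's barrier reads 7.7 kcal/mol at B3LYP-D3(BJ)/def2-SVP and 8.0 kcal/mol at B3LYP-D3(BJ)/def2-TZVP, a move by +0.3 kcal/mol. Over 188 steps of the class, computed alike, that change has a median of 0.0 kcal/mol; its middle eight tenths run from -0.8 kcal/mol to +0.4 kcal/mol: this step lies inside that span. The class's median move, 0.0 kcal/mol, is small: what counts on a next step of this class computed alike is the allowance: the barrier at B3LYP-D3(BJ)/def2-SVP with the median added came within 0.8 kcal/mol of the barrier at B3LYP-D3(BJ)/def2-TZVP in eight of ten or more of these steps. On this step itself 7.7 kcal/mol with the median added gives 7.7 kcal/mol, 0.3 kcal/mol from the 8.0 kcal/mol at B3LYP-D3(BJ)/def2-TZVP: within that allowance; taken as it is, the barrier at B3LYP-D3(BJ)/def2-SVP misses that at B3LYP-D3(BJ)/def2-TZVP by 0.3 kcal/mol; this step is one of the 188 steps counted.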